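`CC[CH:7]=[N+:8]=[N-:9].C[C:4]1=[C:5](C)C(=O)OC1=O`

Which atoms make up the ring in which the bonds change? Five reacting atoms do, C7, N8, N9, C5 and C4, in the reaction as drawn: `CC[CH:7]=[N+:8]=[N-:9].C[C:4]1=[C:5](C)C(=O)OC1=O>>CC[C@H:7]1[N:8]=[N:9][C@@:5]2(C)C(=O)OC(=O)[C@@:4]12C`. As drawn, from left to right, this step is a 1,3-dipolar cycloaddition of a diazo compound to an alkene.

What are the two molecules on the left? The diazo compound `CC[CH:7]=[N+:8]=[N-:9]` carries an ethyl group and one hydrogen on C7, which is doubly bonded to N8. N8 bears the formal positive charge, and the terminal N9 bears the formal negative charge. The alkene `C[C:4]1=[C:5](C)C(=O)OC1=O` is a cyclic anhydride, with its C4-C5 double bond inside the anhydride ring and a methyl group on each of C4 and C5.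

What stands on the right? There is one molecule, `CC[C@H:7]1[N:8]=[N:9][C@@:5]2(C)C(=O)OC(=O)[C@@:4]12C`, with no formal charges. Its new ring shares C4-C5 with the anhydride ring.

Which bonds are new? Two bonds form: C7-C4 joins the carbon end of the diazo compound to the alkene, and N9-C5 joins its terminal nitrogen to the other alkene carbon.

What becomes of the multiple bonds at the reacting atoms? C7-N8 drops to a single bond, and C4-C5 drops to a single bond.

What does the drawing show at the reacting carbons on the product side? C7, C4 and C5 are all drawn as stereocentres.

In this class two molecules become one; energies, geometries and harmonic frequencies alike come from B3LYP-D3(BJ)/def2-SVP, gas phase; the two reaction energies told here are taken between the separate, relaxed molecules of the two sides, as the product side's energy less the reactant side's; free energies are for ideal gases at 298.15 K, each species at 1 atm. This step has an electronic reaction energy of -26.3 kcal/mol; in free energy it stands at -6.9 kcal/mol: a correction of +19.4 kcal/mol. Two molecules end as one, so free motion has turned into vibration: the entropy term alone comes to +16.3 kcal/mol; beside the entropy term stands +3.1 kcal/mol of zero-point energy and thermal enthalpy. Whatever the class, over 22,021 computed steps in which two molecules become one, the largest with 28 non-hydrogen atoms, the middle one of the corrections is +18.1 kcal/mol; four in five stay between +16.1 kcal/mol and +19.7 kcal/mol; without a class to go by, the estimate is the electronic reaction energy plus 18.1 kcal/mol, give or take 2.0 kcal/mol. That count is mostly of cycloadditions, though, and a whole class of any kind can lie outside its margin, often at about 15 kcal/mol. Within the class, over 719 counted steps, the correction has its median at +18.4 kcal/mol; +17.2 kcal/mol to +19.5 kcal/mol holds four of five; the step told here stands inside that range. To estimate the reaction energy in free energy of a further step of this class, add 18.4 kcal/mol to its electronic reaction energy and allow 1.2 kcal/mol (how far that range reaches from its median); neither margin says how accurate a reaction energy is at this level: each measures the spread of the correction. This step by the coarser rule: -8.2 kcal/mol, against -6.9 kcal/mol from the calculation, a gap of 1.3 kcal/mol, inside that rule's margin of 2.0 kcal/mol. By the class's median, -26.3 kcal/mol plus 18.4 kcal/mol, the estimate for this step is -7.9 kcal/mol: a gap of 1.0 kcal/mol to the computed -6.9 kcal/mol, inside the class's margin of 1.2 kcal/mol; here the class's rule comes nearer.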